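Which bonds have to be made and broken, and between which labelled atoms, in `C/[N:1]=[CH:9]/[CH-:6][N+:8]#[C:5]c1ccc(Br)cc1>>C[n:1]1[cH:9][cH:6][n:8][c:5]1-c1ccc(Br)cc1`?

The step drawn here, read from left to right, is a ring closure of a C-imidoyl nitrile ylide to an imidazole.

The one new bond is C5-N1, and no bond breaks, since no atom leaves its partner. The reactant is an open chain with C5 and N1 at its two ends, running C5, N8, C6, C9, N1. C5 carries the para-bromophenyl group and is joined to N8 by a triple bond. N8 bears the formal positive charge and is singly bonded to C6. C6 holds one hydrogen and the formal negative charge, and is singly bonded to C9. C9 also holds one hydrogen and is joined to N1 by a double bond, and N1 carries the methyl group.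

The product is a neutral imidazole, a five-membered ring of three carbon atoms and two nitrogen atoms. In the Kekulé drawing of this product, C9-N1 drops to a single bond, C6-C9 rises to a double bond, and C5-N8 stands as a double bond in place of the triple bond. N1 is now the ring nitrogen with the methyl group, C5 is the ring carbon with the para-bromophenyl group, and N8 is the ring nitrogen with no substituent. The formal charges on N8 and C6 are gone on the product side.

The two levels differ in how the energy is computed, not in the structures: the geometries are those of B3LYP-D3(BJ)/def2-SVP; the comparison is of electronic energies in the gas phase; by reaction energy is meant the difference between the reactant and the product, each at its lowest located minimum.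

For this step the calculation gives a reaction energy of -58.5 kcal/mol at B3LYP-D3(BJ)/def2-SVP and of -55.9 kcal/mol at B3LYP-D3(BJ)/def2-TZVP: the reaction energy shifts by +2.6 kcal/mol.

Among the 77 steps counted for this class, the median shift is +2.9 kcal/mol and eight of ten fall between +2.5 kcal/mol and +3.7 kcal/mol; this step, one of those counted, lies inside that span.

On a further step of the class, the estimate of the reaction energy at B3LYP-D3(BJ)/def2-TZVP is the value at B3LYP-D3(BJ)/def2-SVP plus 2.9 kcal/mol, allowing 0.8 kcal/mol (how far that span reaches from its median); such a margin covers the move from one level to the other and says nothing of the error left at the second.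

For this step the rule yields -58.5 kcal/mol plus 2.9 kcal/mol, that is -55.6 kcal/mol, where B3LYP-D3(BJ)/def2-TZVP gives -55.9 kcal/mol; the two values lie 0.3 kcal/mol apart, inside the margin; if the 2.9 kcal/mol is left out, the gap comes to 2.6 kcal/mol. This step's reaction energy is better taken from ωB97M-V/def2-TZVP, which on the same geometries gives -66.2 kcal/mol.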